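`FC(F)(F)[C:2]([O:1][C@H:5](Cc1ccccc1)[CH:6]=[CH2:9])=[NH:3]`

Two substituents stand beside the reacting atoms of this step, a trifluoromethyl group on C2 and a benzyl group on C5, in the reaction as drawn: `FC(F)(F)[C:2]([O:1][C@H:5](Cc1ccccc1)[CH:6]=[CH2:9])=[NH:3]>>FC(F)(F)[C:2](=[O:1])[NH:3][CH2:9]/[CH:6]=[CH:5]\Cc1ccccc1`. As drawn, from left to right, this step is a [3,3]-sigmatropic rearrangement of an allylic imidate to an amide (the Overman type). In the reactant, C2 carries the trifluoromethyl group, a double bond to N3 and a single bond to O1, and N3 bears one hydrogen. O1 links C2 to C5. C5 is a stereocentre with four different neighbours: O1, one hydrogen, the methylene of the benzyl group and the alkene carbon C6. C6 bears one hydrogen and is double-bonded to the terminal methylene carbon C9. The phenyl ring is joined to C5 through that benzyl methylene, and none of its bonds changes. The reacting atoms are O1, C2, N3, C9, C6 and C5, and at the saddle point they form a ring of six atoms, in a chair. One bond forms, N3-C9, and one breaks, O1-C5. C2-O1 rises to a double bond, and N3-C2 drops to a single bond. At the other end of the chain, C5-C6 rises to a double bond, and C6-C9 drops to a single bond. New in the product are an amide unit, in which C2 bears the carbonyl oxygen O1 and N3 bears C2, C9 and one hydrogen, and an alkene between C5 and C6, drawn cis. C9 is now a methylene on nitrogen, and C5, which bears the benzyl group and one hydrogen, is no stereocentre. On geometries from B3LYP-D3(BJ)/def2-SVP throughout: electronic energies in the gas phase, with barriers from the reactant at its lowest located minimum. Between B3LYP-D3(BJ)/def2-SVP and B3LYP-D3(BJ)/def2-TZVP this step's barrier moves by -2.4 kcal/mol: from 34.4 kcal/mol to 32.0 kcal/mol. Among the 85 steps of its class computed alike the median move is -1.3 kcal/mol; between -2.3 kcal/mol and -0.1 kcal/mol lie eight of ten: this step lies under the lower end of that span. Add the class's median to a barrier at B3LYP-D3(BJ)/def2-SVP: in eight of ten or more of these steps the sum lay within 1.2 kcal/mol of the barrier at B3LYP-D3(BJ)/def2-TZVP; on a next step of the class allow for as much. Held against this step: the sum, 33.1 kcal/mol, lies 1.1 kcal/mol from the barrier at B3LYP-D3(BJ)/def2-TZVP, 32.0 kcal/mol: inside the allowance. B3LYP-D3(BJ)/def2-TZVP puts this step's barrier too low: on the same geometries ωB97M-V/def2-TZVP gives 39.2 kcal/mol.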